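`C[C:6]#[N+:2][CH2-:5].COC(=O)[CH:3]=[CH2:8]>>COC(=O)[C@@H:3]1[CH2:5][N:2]=[C:6](C)[CH2:8]1`

`[CH:6]#[N+:2][CH2-:5].COC(=O)[CH:3]=[CH2:8]>>COC(=O)[C@H:3]1[CH2:5][N:2]=[CH:6][CH2:8]1`

Taken from left to right as drawn, each of the two reactions is a 1,3-dipolar cycloaddition of a nitrile ylide to an alkene.

In both the methyl member and the hydrogen member the alkene on the left-hand side is one molecule, a methyl ester whose C3 bears the ester group and whose C8 is the terminal methylene carbon. Its partner on the left-hand side is the nitrile ylide, a chain of C6, N2 and C5 with a triple bond between C6 and N2, a positive formal charge on N2 and a negative formal charge on the methylene carbon C5. The right-hand side of each reaction is one molecule, a five-membered ring of C3, C5, N2, C6 and C8 that bears no formal charges. It has two bonds that the left-hand side lacks: C6-C8 forms and C5-C3 forms. The double bond C8-C3 drops to a single bond, and the triple bond between C6 and N2 stands as a double bond in the ring. The one group that is changed stands on C6: a methyl group in the methyl member, a hydrogen atom in the hydrogen member. On both sides it sits directly on an atom whose bonds change: on the left on the end of the triple bond, on the right on the ring carbon doubly bonded to N2 and joined to C8.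

Reaction energies are ranked with their signs, the more negative being the lower, and not ranked at 1.0 kcal/mol or less apart; the level B3LYP-D3(BJ)/def2-SVP and electronic energy are common to the four reaction energies; the four numbers rest on the structures optimised in the gas phase; right-hand side less left-hand side, taken between the separate, relaxed molecules of the two sides: that is either member's reaction energy.

Taken in the gas phase, the reaction energy is -71.8 kcal/mol in the methyl member's case and -70.2 kcal/mol in the hydrogen member's; the methyl member's reaction energy is the lower of the two, by 1.6 kcal/mol.

The methyl member has a reaction energy of -71.7 kcal/mol in a conductor-like polarizable continuum model of toluene, the hydrogen member one of -69.9 kcal/mol; the methyl member's reaction energy is the lower of the two, by 1.8 kcal/mol.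

On paper, the hydrogen member's reaction forwards and the methyl member's backwards add up to an exchange, whose energy is the hydrogen member's reaction energy less the methyl member's.

On going from the gas phase to the conductor-like model of toluene the reaction energy of the methyl member shifts by +0.1 kcal/mol, the one of the hydrogen member by +0.3 kcal/mol: the difference goes from +1.6 kcal/mol to +1.8 kcal/mol, a change of 0.2 kcal/mol.

Within the class (328 counted pairs from 315 reactions), by size, reaction energies shift by 0.3 kcal/mol in the median and differences change by 0.2 kcal/mol; eight in ten differences change by no more than 0.3 kcal/mol; 225 pairs can be ranked in the gas phase, and in the conductor-like model of toluene the ranking is unchanged in 220, reversed in none and lost, as too close, in 5; this pair was itself counted for the class.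

Looking ahead to the next pair of this class, estimate the difference in the conductor-like model of toluene by the one in the gas phase; eight times out of ten the two lie within 0.3 kcal/mol; in 220 of the 225 ranked pairs the lower member stays the same; for a single reaction energy the median shift is 0.3 kcal/mol: above a difference's 0.2 kcal/mol, yet under twice that; the 0.3 kcal/mol reflects how the differences scatter, not how accurate the continuum model is.

Held against that rule, this pair's difference changes by 0.2 kcal/mol, within the rule's 0.3 kcal/mol; in the gas phase as in the conductor-like model of toluene, the lower reaction energy belongs to the methyl member.

How often such an estimate holds was counted on some computed cases of the class; for further cases it may hold less often.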